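The forecaster saw the structures and the bonds that change, and it saw no number of the calculation. The step as drawn is `c1(-[c:2]2[cH:3][c:4](c(cc2)O)OC)nnc2n1cnc1sc3c(c21)CCCC3.[CH3:9]>>C1CCc2sc3c(c4nnc([C:2]5=CC=C([C:4](OC)[C@H:3]5[CH3:9])O)n4cn3)c2C1`. In kind, the step is an addition of a small carbon radical to a carbon of a six-membered aromatic ring. The substrate `c12c(c3n(c(-[c:2]4[cH:3][c:4](c(O)cc4)OC)nn3)cn1)c1c(CCCC1)s2` meets the methyl radical `[CH3:9]`, and the product is `[C:2]1(c2n3c(nn2)c2c4c(CCCC4)sc2nc3)=CC=C(O)[C:4](OC)[C@H:3]1[CH3:9]`. In the substrate the six-membered ring carries a methoxy group on C4, a hydroxyl group on the neighbouring ring carbon and a fused heteroaryl group on C2. C3 bears a hydrogen and stands between C2 and C4, and C9 is the carbon of the methyl radical. The new bond C3-C9 forms, and C4-C3 and C3-C2 each drop to a single bond.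

From these structures the forecaster expected a clearly exothermic addition with an early transition state. The forecaster reasoned that the new carbon-carbon bond would largely repay what the ring gives up. It reasoned that the unpaired electron in the product would spread over C4, C2 and the ring carbon para to C3. The forecaster thought that the heteroaryl group on C2 could delocalize spin into its pi system. The forecaster judged that this electron-poor group would suit a slightly nucleophilic methyl radical. The methoxy group on C4 should add some stabilization by lone pair donation. The forecaster reasoned from methyl addition to a plain benzene ring, and it thought that the extended conjugation would lower that barrier. Dispersion attraction to the large substrate should help a little further. The forecaster concluded that an early transition state would leave C3-C9 long.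

For the computed numbers, gas-phase electronic energy is meant, measured from the separate molecules. The origin of the energies and coordinates is OrbMol v2, a neural network potential. In the calculation, addition of the methyl radical to C3 has a barrier that comes to 7.7 kcal/mol; the blind forecast of 7.5 kcal/mol for the barrier proved 0.2 kcal/mol too low. The step as a whole carries a reaction energy that comes to -17.5 kcal/mol between the separated, relaxed molecules of both sides. The barrier rests on a single starting conformer.

Around C3 the ring shows C4-C3 of length 1.38 Å at the start of the path and C3-C2 at 1.40 Å at the start of the path. The same two ring bonds appear as C4-C3 at 1.41 Å at the transition state and C3-C2 at 1.42 Å in the transition state. Computed values for the pair are also C4-C3 at 1.50 Å at the product end and C3-C2 at 1.51 Å at the end of the path. The new bond appears as C3-C9 at 1.55 Å in the path's last minimum and C3-C9 at 2.19 Å at the saddle. The forecast of 2.29 Å for C3-C9 was 0.10 Å too long. The potential was fitted to ωB97M-V/def2-TZVPD. A fit to DFT on steps of this kind raised the energy of the separated reactants by four tenths of a kcal/mol.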